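Notes to self on the ring closure of `[H]/N=C(N)\N=N\N` to `Nc1nn(N)[nH]1`. What the forecaster could see: the two drawn structures, the list of bonds that change, the level and the medium. What it had nothing of: any energy, any length, any bond order from the calculation.

The structures first. The labelled reaction is `[H]/[N:4]=[C:8](N)\[N:2]=[N:5]\N>>N[n:5]1[nH:4][c:8](N)[n:2]1`. The reactant is an open chain in which N4 is joined to C8, C8 to N2 and N2 to N5. N4 carries a hydrogen, while C8 and N5 each carry an amino group. In the product N4 and N5 are bonded, so a ring of four atoms closes, made of three nitrogens and one carbon. As drawn, N5-N4 forms, C8-N4 drops to a single bond, C8-N2 rises to a double bond, and N2-N5 drops to a single bond.

Now the forecast. The forecaster pictured a four-atom chain whose two ends join while the double bonds shift, and it reasoned that a thermal closure of this sort would be difficult. It expected the two ends to have to twist toward each other, with the hydrogen on N4 and the amino group on N5 pushed out of the way. The forecaster judged the small ring of neighbouring nitrogens to be much less stable than the open conjugated chain, so the reaction should cost energy. It also argued that the stabilisation which the amino group on C8 lends to the open chain would be lost on closure, and that this should push the barrier up further; that premise is mistaken, as the amino group stays conjugated with a double bond, which in the ring is C8-N2. From the energy cost and the reshaping needed at the nitrogen ends the forecaster concluded that the transition state should look like the product, and that the new bond should already be substantially developed there while still outside a normal single bond.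

On to the computed path, geometry first. The path runs in one stage, and the saddle point has a single imaginary frequency of 373i cm-1. The reacting atoms form a ring of four atoms there. The optimised saddle point shows N5-N4 at 1.90 Å at the transition state; for reference, the closed ring has N5-N4 at 1.53 Å at the product end of the path. On that distance, the blind forecast of 1.85 Å for N5-N4 at the transition state was 0.05 Å too short, which counts as a hit.

A convention before anything electronic: the charges are IAO charges and the bond orders are of Wiberg's kind, in the IAO basis. In the four-atom ring the calculation finds N5-N4 with a bond order of 0.62 at the transition state and N2-N5 with a bond order of 1.07. The two bonds at carbon come out as C8-N4 with a bond order of 1.15 and C8-N2 with a bond order of 1.54. The charges on the joining ends I note in pairs: -0.54 e on N4 at the reactant end of the path next to -0.49 e on N4 at the transition state, then 0.00 e on N5 at the reactant end of the path next to 0.02 e on N5 at the transition state. How far along is the new bond? N5-N4 has made 67% of its change in bond order. Where the saddle point lies on the path: the blind forecast that the transition state would be late holds: the transition state is late.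

Energies, with the bookkeeping up front: barriers are counted from the minimum at the reactant end of the path; unless something else is named they are given in electronic energy, in the gas phase, at B3LYP-D3(BJ)/def2-SVP. Between the open chain and the closed ring there is a 48.5 kcal/mol reaction energy in electronic energy between the minima at the two ends of the path at B3LYP-D3(BJ)/def2-SVP in the gas phase. The climb to the saddle point comes out as a 53.3 kcal/mol barrier in electronic energy above the minimum at the reactant end of the path at B3LYP-D3(BJ)/def2-SVP in the gas phase. The blind forecast of 36.0 kcal/mol for the barrier in electronic energy above the minimum at the reactant end of the path at B3LYP-D3(BJ)/def2-SVP in the gas phase was 17.3 kcal/mol too low.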